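`Br[C:8]#[N+:3][O-:1].CO[C:2]1=[CH:9]CCCC1=O`

Reading the drawing, the groups at the reacting atoms are a bromine on C8, a methoxy group on C2 with the ring's ketone carbon right beside it, and a single hydrogen on C9: `Br[C:8]#[N+:3][O-:1].CO[C:2]1=[CH:9]CCCC1=O>>CO[C@:2]12C(=O)CCC[C@H:9]1[O:1][N:3]=[C:8]2Br`. The step drawn here, read from left to right, is a 1,3-dipolar cycloaddition of a nitrile oxide to an alkene.

The nitrile oxide is the chain O1, N3, C8, with the bromine at the carbon end. O1 carries the formal minus charge, N3 the formal plus charge, and C8 is triple-bonded to N3. The alkene partner is a six-membered all-carbon ring. C2 and C9 share its double bond. Three methylene groups link C9 to the ketone carbon, and the ketone carbon is bonded to C2. As drawn, C2 holds the methoxy oxygen and the ketone carbon, while C9 holds a hydrogen and a methylene.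

The labels say which ends pair up. C8, the carbon with the bromine, joins C2, the carbon with the methoxy group; O1 joins C9, the carbon with the hydrogen. Two bonds form, C8-C2 and O1-C9. In the same step C8-N3 drops to a double bond and C2-C9 drops to a single bond. The bonds to the bromine, to the methoxy oxygen, to the ketone carbon and to the hydrogen on C9 stay as drawn. At the saddle point the reacting atoms form a ring of five atoms.

New in the product is a five-membered ring of C2, C8, N3, O1 and C9, which shares the edge between C2 and C9 with the six-membered ring. C2 now bears the methoxy group, the ketone carbon, C8 and C9; C9 bears O1, its hydrogen, a methylene and C2; C8 bears the bromine and a double bond to N3. No formal charges remain, and C2 and C9 are drawn as stereocentres.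

B3LYP-D3(BJ)/def2-SVP for energies, geometries and harmonic frequencies alike, ideal gases at 298.15 K and 1 atm each; in this class two molecules meet at the saddle point, and barriers count from the separated molecules. Added here are the changes in zero-point energy and thermal enthalpy and the entropy term, which is minus the temperature times the change in entropy. 7.0 kcal/mol in electronic energy, 19.9 kcal/mol in free energy: a correction of +12.9 kcal/mol. By itself the entropy term is +13.2 kcal/mol: two molecules that moved freely are one unit at the saddle point, and that motion is now vibration. In the 1,460 reactions counted for this class the median correction is +13.2 kcal/mol, four in five from +11.6 kcal/mol to +14.5 kcal/mol; here it lies inside that range. What to try on a further reaction of the class: add 13.2 kcal/mol, allow a margin of 1.6 kcal/mol; at least four cases in five stayed inside that. 7.0 kcal/mol plus 13.2 kcal/mol makes 20.2 kcal/mol; computed: 19.9 kcal/mol; the gap, 0.3 kcal/mol, lies inside the margin.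

How often such an estimate holds was counted on some computed cases of the class; for further cases it may hold less often.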